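`C=[C-:5][N@H+:1](C(C)(C)N)[CH:9]=C`

Three carbon groups sit on the nitrogen N1 in `C=[C-:5][N@H+:1](C(C)(C)N)[CH:9]=C>>C=[C:5]([CH:9]=C)[NH:1]C(C)(C)N`: a vinyl group attached through C9, the charged vinyl carbon C5, and a saturated carbon that bears two methyl groups and an amino group. A carbon-carbon bond forms and a carbon-nitrogen bond breaks: this step and the other members of its class, steps that start from one molecule, taken from a public data set and computed anew, share this pattern of bonds. In the steps of one class the same bonds change and the same ones share an atom; the members have at most 10 non-hydrogen atoms.

What is the reactant? It is one molecule with opposite formal charges on neighbouring atoms. N1 is positive and bears one hydrogen. C5 is negative, bears no hydrogen, and is joined to N1 by a single bond and to a methylene end by a double bond. C9 bears one hydrogen and is joined to N1 by a single bond and to a second methylene end by a double bond.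

Which bonds change? C5-C9 forms, linking the negative carbon to the vinyl carbon on N1. N1-C9 breaks in the same step, and the vinyl group passes from the nitrogen to C5.

What is new in the product `C=[CH:9][C:5](=C)[NH:1]C(C)(C)N`? The new C5-C9 single bond joins the two carbon-carbon double bonds into a diene. C5 now bears N1, C9 and its methylene end, and N1 is a neutral amine nitrogen.

Both barriers are electronic energies in the gas phase, counted from the minimum at the reactant end of the path, on geometries from B3LYP-D3(BJ)/def2-SVP.

At M06-2X/def2-TZVP this step's barrier is 29.1 kcal/mol, at ωB97M-V/def2-TZVP 31.2 kcal/mol: a move by +2.1 kcal/mol. Eight of ten of the 155 steps of its class computed alike show a move between -1.3 kcal/mol and +1.2 kcal/mol, with a median of -0.4 kcal/mol: this step lies over the upper end of that span. The class's median move is small, -0.4 kcal/mol, so it is the allowance that counts; what carries over to a next step computed alike is the barrier at M06-2X/def2-TZVP plus the class's median, with an allowance of 1.6 kcal/mol, as an estimate of the barrier at ωB97M-V/def2-TZVP: of the steps counted, eight of ten or more bear that out. Taken as it is, this step's barrier at M06-2X/def2-TZVP misses the one at ωB97M-V/def2-TZVP by 2.1 kcal/mol; the sum with the median, 28.7 kcal/mol, is 2.5 kcal/mol off, outside the allowance; on this step the median added makes the miss larger, not smaller. This step is itself among the 155 steps counted.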